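Look at `C=CC[S@](=O)C(C)(C)C` and ask what a forecaster would think on seeing it next to `C=CCOSC(C)(C)C`. The forecaster thought at once of a sigmatropic shift of an allyl sulfoxide to an allyl sulfenate. Here is the labelled reaction: `CC(C)(C)[S@:1]([CH2:4][CH:6]=[CH2:8])=[O:3]>>CC(C)(C)[S:1][O:3][CH2:8][CH:6]=[CH2:4]`. You can read the changes off the drawing. C4-S1 breaks. C8-O3 forms. C6-C4 rises to a double bond, and C8-C6 and S1-O3 each drop to a single bond. Count the reacting atoms, sulfur, oxygen and three allyl carbons, and you have a ring of five.

What did the forecaster make of the barrier? It reasoned that shifts of this kind should go easily under thermal conditions. The forecaster judged the tert-butyl group to be an electronic spectator, so its net effect on the barrier was expected to be small. The forecaster argued that the bare allyl unit would offer no help to developing partial charges, so the barrier should be that of the parent system.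

And the geometry? The forecaster expected the sulfur-carbon bond to be stretched considerably beyond its normal length. It thought the oxygen would be a weak nucleophile toward the alkene end, so the new bond to carbon should still be long. The forecaster pictured one bond substantially broken and the other only partly formed, and it concluded that the transition state would be central.

Now to what the calculation gives. On the course of the path, the path has a single stage. The saddle point shows lengths of 2.06 Å for C8-O3 and 2.52 Å for C4-S1 at the transition state. For the starting and end values, the calculation gives a C4-S1 distance of 1.89 Å at the reactant end of the path and a C8-O3 distance of 1.43 Å at the product end of the path. How far has each bond changed? A word on definitions: bond orders are Wiberg bond orders in the IAO basis and charges are IAO charges, at B3LYP-D3(BJ)/def2-SVP. By that measure C4-S1 stands at 58% of its change in bond order at the transition state, while C8-O3 stands at 38% of its change in bond order. In the calculation, on average the two forming and breaking bonds stand at 48% of their change in bond order. The allyl carbons show a bond order of 1.49 for C6-C4 and a bond order of 1.46 for C8-C6.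

How high is the climb? Note the convention: what follows is electronic energy at ωB97M-V/def2-TZVP on geometries from B3LYP-D3(BJ)/def2-SVP in the gas phase wherever nothing else is named, with each barrier counted from the reactant at its lowest located minimum. The calculation gives a barrier of 27.1 kcal/mol in electronic energy above the reactant at its lowest located minimum at ωB97M-V/def2-TZVP//B3LYP-D3(BJ)/def2-SVP in the gas phase. For the two sides it gives a reaction energy of 0.5 kcal/mol in electronic energy between the separate, relaxed molecules of the two sides at ωB97M-V/def2-TZVP//B3LYP-D3(BJ)/def2-SVP in the gas phase.

Now take the guesses one at a time. On the height: the blind forecast of 22.0 kcal/mol for the barrier in electronic energy above the reactant at its lowest located minimum at ωB97M-V/def2-TZVP//B3LYP-D3(BJ)/def2-SVP in the gas phase came out 5.1 kcal/mol too low. On the new bond: the blind forecast of 2.10 Å for C8-O3 at the transition state came out 0.04 Å too long, which counts as a hit. On the bond to sulfur: the forecast of 2.30 Å for C4-S1 came out 0.22 Å too short. On the look of the saddle point: the blind forecast that the transition state would be central holds: this is a central transition state.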